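Exam question: how high is the barrier for the ring closure of the cation `[CH2:9]=[CH:5][C+]([CH:3]=[CH2:6])c1ccco1` to the cation `C1=C(c2ccco2)[CH+]CC1`, and what does that barrier come to in each way of quoting it?

The one new bond is C9-C6, which forms between the two methylene ends, and no bond breaks outright. C9-C5 drops to a single bond, and C3-C6 drops to a single bond. With the labels in place, the step reads `c1coc([C+]([CH:5]=[CH2:9])[CH:3]=[CH2:6])c1>>c1coc(C2=[CH:3][CH2:6][CH2:9][CH+:5]2)c1`. In the reactant, the formal charge stands on the carbon that carries the furan ring, and that carbon is bonded to both C3 and C5. In the product, the same carbon is doubly bonded to C3, and the formal charge stands on C5. The product holds a five-membered carbon ring with the furan ring as its substituent.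

Three questions are open. How high is the saddle point between these two cations? What happens to that height from one kind of energy to the next? And what do other levels and media make of the same saddle point?

What follows is electronic energy at ωB97M-V/def2-TZVP on geometries from B3LYP-D3(BJ)/def2-SVP in the gas phase wherever nothing else is named, with each barrier counted from the reactant at its lowest located minimum. On this basis, the ring closure has a barrier of 17.2 kcal/mol in electronic energy above the reactant at its lowest located minimum at ωB97M-V/def2-TZVP//B3LYP-D3(BJ)/def2-SVP in the gas phase.

The first term to bring in is vibrational. Zero-point energy is the energy of vibration that a molecule keeps even at absolute zero. With this term included, the ring closure has a barrier of 16.4 kcal/mol in electronic energy with zero-point energy above the reactant at its lowest located minimum at ωB97M-V/def2-TZVP//B3LYP-D3(BJ)/def2-SVP in the gas phase. The comparison can also be drawn at the level of the geometries, where going from electronic energy to electronic energy with zero-point energy at B3LYP-D3(BJ)/def2-SVP in the gas phase moves the barrier, counted from the reactant at its lowest located minimum, by 0.7 kcal/mol, which counts as about the same.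

Enthalpy comes next, and the ring closure has a barrier of 15.8 kcal/mol in enthalpy above the reactant at its lowest located minimum at ωB97M-V/def2-TZVP//B3LYP-D3(BJ)/def2-SVP in the gas phase. The matching comparison runs as follows: going from electronic energy to enthalpy at B3LYP-D3(BJ)/def2-SVP in the gas phase lowers the barrier, counted from the reactant at its lowest located minimum, by 1.3 kcal/mol.

The step to free energy gives the saddle point a barrier of 17.0 kcal/mol in free energy (harmonic, 1 atm) above the reactant at its lowest located minimum at ωB97M-V/def2-TZVP//B3LYP-D3(BJ)/def2-SVP in the gas phase. For the same pair of structures, going from electronic energy to free energy (harmonic, 1 atm) at B3LYP-D3(BJ)/def2-SVP in the gas phase moves the barrier, counted from the reactant at its lowest located minimum, by 0.1 kcal/mol, which counts as about the same.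

The treatment of the low modes is the next choice, and it gives a barrier of 17.0 kcal/mol in free energy (low modes after Grimme, 1 atm) above the reactant at its lowest located minimum at ωB97M-V/def2-TZVP//B3LYP-D3(BJ)/def2-SVP in the gas phase. Beside the bare electronic energy, going from electronic energy to free energy (low modes after Grimme, 1 atm) at B3LYP-D3(BJ)/def2-SVP in the gas phase moves the barrier, counted from the reactant at its lowest located minimum, by 0.2 kcal/mol, which counts as about the same.

The standard state remains. With the harmonic treatment, the ring closure has a barrier of 17.0 kcal/mol in free energy (harmonic, 1 M) above the reactant at its lowest located minimum at ωB97M-V/def2-TZVP//B3LYP-D3(BJ)/def2-SVP in the gas phase, and the comparison is that going from electronic energy to free energy (harmonic, 1 M) at B3LYP-D3(BJ)/def2-SVP in the gas phase moves the barrier, counted from the reactant at its lowest located minimum, by 0.1 kcal/mol, which counts as about the same. With the low modes after Grimme, the ring closure has a barrier of 17.0 kcal/mol in free energy (low modes after Grimme, 1 M) above the reactant at its lowest located minimum at ωB97M-V/def2-TZVP//B3LYP-D3(BJ)/def2-SVP in the gas phase, and here going from electronic energy to free energy (low modes after Grimme, 1 M) at B3LYP-D3(BJ)/def2-SVP in the gas phase moves the barrier, counted from the reactant at its lowest located minimum, by 0.2 kcal/mol, which counts as about the same.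

Now the kind of energy stays fixed and the method changes. Side by side, the barrier in electronic energy above the reactant at its lowest located minimum in the gas phase, always with the saddle point and the minima on both sides as optimised at B3LYP-D3(BJ)/def2-SVP, comes to 19.4 kcal/mol at B3LYP-D3(BJ)/def2-SVP, 19.5 kcal/mol at B3LYP-D3(BJ)/6-31G(d), 19.8 kcal/mol at B3LYP-D3(BJ)/def2-TZVP and 17.2 kcal/mol at ωB97M-V/def2-TZVP. Set against the level of the geometries, going from B3LYP-D3(BJ)/def2-SVP to B3LYP-D3(BJ)/6-31G(d)//B3LYP-D3(BJ)/def2-SVP, in electronic energy in the gas phase, moves the barrier, counted from the reactant at its lowest located minimum, by 0.1 kcal/mol, which counts as about the same. Likewise, going from B3LYP-D3(BJ)/def2-SVP to B3LYP-D3(BJ)/def2-TZVP//B3LYP-D3(BJ)/def2-SVP, in electronic energy in the gas phase, moves the barrier, counted from the reactant at its lowest located minimum, by 0.4 kcal/mol, which counts as about the same.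

The medium is the final question. For the first solvent, going from the gas phase to a conductor-like polarizable continuum model of acetonitrile at B3LYP-D3(BJ)/def2-SVP, in electronic energy, lowers the barrier, counted from the reactant at its lowest located minimum, by 3.2 kcal/mol. In its second model, going from the gas phase to the SMD (solvation model based on density) continuum model of acetonitrile at B3LYP-D3(BJ)/def2-SVP, in electronic energy, lowers the barrier, counted from the reactant at its lowest located minimum, by 4.4 kcal/mol. For the other solvent, going from the gas phase to a conductor-like polarizable continuum model of toluene at B3LYP-D3(BJ)/def2-SVP, in electronic energy, lowers the barrier, counted from the reactant at its lowest located minimum, by 1.7 kcal/mol. In the second model once again, going from the gas phase to the SMD (solvation model based on density) continuum model of toluene at B3LYP-D3(BJ)/def2-SVP, in electronic energy, lowers the barrier, counted from the reactant at its lowest located minimum, by 2.5 kcal/mol.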